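Which of the two orientations of the cycloaddition of the azide `COCN=[N+]=[N-]` onto the alkene `C=CCC#N` has the lower barrier, and what sets the two transition states apart?

The labelled azide is `COC[N:5]=[N+:7]=[N-:1]`. Its N5 bears the methoxymethyl group, N7 is the middle nitrogen, and N1 is the bare terminal nitrogen. The labelled alkene is `N#CC[CH:2]=[CH2:3]`. Its C2 bears the cyanomethyl group and one hydrogen, and C3 is the methylene end. The cyano group stands one methylene away from C2, and the ether oxygen stands one methylene away from N5.

The two ends of the azide, N5 and N1, must each find one alkene carbon, and there are two ways to pair them. In the substituted carbon at terminal nitrogen path, N5-C3 and N1-C2 form: `COC[N:5]=[N+:7]=[N-:1].N#CC[CH:2]=[CH2:3]>>COC[N:5]1[N:7]=[N:1][C@H:2](CC#N)[CH2:3]1`. In the substituted carbon at substituted nitrogen path, N5-C2 and N1-C3 form: `COC[N:5]=[N+:7]=[N-:1].N#CC[CH:2]=[CH2:3]>>COC[N:5]1[N:7]=[N:1][CH2:3][C@H:2]1CC#N`. Each path makes two new bonds, and each product is a five-membered ring of three nitrogens and two carbons. On either path C2-C3 drops to a single bond, and N5-N7 drops to a single bond as well. The paths differ in where the two substituents end up. In the product of the substituted carbon at terminal nitrogen path, C3 stands between N5 and C2. In the product of the substituted carbon at substituted nitrogen path, N5 and C2 are directly bonded.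

The forecaster reasoned that the substituted carbon at terminal nitrogen path would keep the two substituents apart across the ring and would be the more relaxed arrangement. It thought that the cyanomethyl group would withdraw weakly through the bonds because one methylene would insulate the cyano group. The forecaster judged that this weak pull would nudge the alkene toward taking the terminal nitrogen at the substituted carbon. The forecaster expected that the substituted carbon at terminal nitrogen path would have the lower barrier.

What follows is electronic energy at ωB97M-V/def2-TZVP on geometries from B3LYP-D3(BJ)/def2-SVP in the gas phase, with each barrier counted from the separated molecules, wherever nothing else is named. As for the two barriers, the blind forecast that the substituted carbon at terminal nitrogen path would have the lower barrier does not hold: the barrier in electronic energy above the separated molecules at ωB97M-V/def2-TZVP//B3LYP-D3(BJ)/def2-SVP in the gas phase on the substituted carbon at substituted nitrogen path, 18.3 kcal/mol, and that on the substituted carbon at terminal nitrogen path, 18.4 kcal/mol, are about the same.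

Now the transition states themselves. On both paths the reacting atoms form a ring of five atoms at the transition state. The bond orders are of Wiberg's kind, in the IAO basis and the charges are IAO charges, at B3LYP-D3(BJ)/def2-SVP. Start with the forming bonds: N5-C3 at the transition state of the substituted carbon at terminal nitrogen path, 2.12 Å, and N1-C2, 2.15 Å, are about the same. The other saddle point has lengths of 2.16 Å for N5-C2 and 2.13 Å for N1-C3 at the transition state of the substituted carbon at substituted nitrogen path. As to the position along each path, the transition state is early in both paths.

The heights of the two saddle points come next. Set side by side, the barrier in electronic energy above the separated molecules at ωB97M-V/def2-TZVP//B3LYP-D3(BJ)/def2-SVP in the gas phase of the substituted carbon at terminal nitrogen path and that of the substituted carbon at substituted nitrogen path lie 0.1 kcal/mol apart, which counts as about the same. The substituted carbon at substituted nitrogen path and the substituted carbon at terminal nitrogen path lie too close to name a winner. For the two five-membered rings as products, the reaction energy in electronic energy between the separate, relaxed molecules of the two sides at ωB97M-V/def2-TZVP//B3LYP-D3(BJ)/def2-SVP in the gas phase on the substituted carbon at substituted nitrogen path, -32.7 kcal/mol, and that on the substituted carbon at terminal nitrogen path, -32.1 kcal/mol, are about the same.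

The charges at the saddle points can be compared atom by atom. At the substituted nitrogen, the charge on N5 at the transition state of the substituted carbon at substituted nitrogen path, -0.23 e, and that at the transition state of the substituted carbon at terminal nitrogen path, -0.21 e, are about the same. At the terminal nitrogen, the charge on N1 at the transition state of the substituted carbon at terminal nitrogen path, -0.19 e, is more negative than that at the transition state of the substituted carbon at substituted nitrogen path, -0.15 e. The alkene carbons appear as C2 with a charge of -0.09 e at the transition state of the substituted carbon at substituted nitrogen path and C3 with a charge of -0.30 e. The other saddle point shows C3 with a charge of -0.24 e at the transition state of the substituted carbon at terminal nitrogen path and C2 with a charge of -0.14 e.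

A second pair of barriers remains: the barrier in electronic energy above the separated molecules at B3LYP-D3(BJ)/def2-SVP in the gas phase on the substituted carbon at substituted nitrogen path, 11.0 kcal/mol, and that on the substituted carbon at terminal nitrogen path, 11.2 kcal/mol, are about the same.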